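`COC(=O)[C:5](C#N)=[N+:8]=[N-:2].CO[CH:6]=[CH2:1]`

Take the ring of five reacting atoms at the saddle point, C5, N8, N2, C6 and C1, and find each of them in the reaction as drawn: `COC(=O)[C:5](C#N)=[N+:8]=[N-:2].CO[CH:6]=[CH2:1]>>COC(=O)[C@:5]1(C#N)[N:8]=[N:2][C@H:6](OC)[CH2:1]1`.

The step drawn here, read from left to right, is a 1,3-dipolar cycloaddition of a diazo compound to an alkene.

What are the two molecules? The diazo compound is `COC(=O)[C:5](C#N)=[N+:8]=[N-:2]`. Its carbon C5 bears a methyl ester group and a cyano group, and it stands at one end of a chain of three atoms: C5, N8, N2. As drawn, C5 is doubly bonded to N8, and N8 is doubly bonded to N2. You see a formal positive charge on N8 and a formal negative charge on the terminal N2. The alkene is `[CH2:1]=[CH:6]OC`, methyl vinyl ether. Its carbon C6 bears a methoxy group and one hydrogen, and C1 is the methylene end, with two hydrogens.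

Which end bonds to which? The methylene carbon C1 bonds to C5, and the methoxy-bearing carbon C6 bonds to N2. So two bonds form: C5-C1 and N2-C6. And the old bonds? C5-N8 drops to a single bond, and C1-C6 drops to a single bond. Neither of them breaks. N8-N2 is drawn as a double bond on both sides of the arrow, and the product carries no formal charges. The ester, cyano and methoxy groups keep their places on C5 and C6.

What is new in the product, `COC(=O)[C@@:5]1(C#N)[CH2:1][C@@H:6](OC)[N:2]=[N:8]1`? It has a ring, closed by C5-C1 and N2-C6, with N8 and N2 as neighbours in it. C5 now bears no multiple bond, and C6 now bears a nitrogen.

Both barriers count from the separated molecules, at B3LYP-D3(BJ)/def2-SVP, with geometries and harmonic frequencies of that level, as ideal gases at 298.15 K and 1 atm each; in this class two molecules meet at the saddle point.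

Added here are the changes in zero-point energy and thermal enthalpy and the entropy term, which is minus the temperature times the change in entropy.

19.0 kcal/mol in electronic energy, 31.7 kcal/mol in free energy: a correction of +12.7 kcal/mol.

The entropy term alone comes to +12.5 kcal/mol: at the saddle point two molecules move as one unit, and free motion has turned into vibration.

Over 641 counted reactions of the class: a median of +14.4 kcal/mol, +13.4 kcal/mol to +15.5 kcal/mol for four in five; here it lies under that range.

Among these reactions a correction of +14.4 kcal/mol brought the electronic barrier to the one in free energy, within a margin of 1.1 kcal/mol, in at least four cases in five.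

19.0 kcal/mol plus 14.4 kcal/mol makes 33.4 kcal/mol; computed: 31.7 kcal/mol; the gap, 1.7 kcal/mol, lies outside the margin.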